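`O=[C:2]([CH:4]=[N+:9]=[N-:5])[CH2:6]CC1CCC1>>[N:5]#[N:9].O=[C:2]=[CH:4][CH2:6]CC1CCC1`

`O=[C:2]([CH:4]=[N+:9]=[N-:5])[CH2:6]Cc1ccncc1>>[N:5]#[N:9].O=[C:2]=[CH:4][CH2:6]Cc1ccncc1`

Read from left to right, both reactions drawn here are of one class: each is a Wolff rearrangement.

Both reactions start from a diazo ketone with an identical reacting core. The carbonyl carbon C2 carries the oxygen, the diazo carbon C4 and the methylene carbon C6, while C4 bears one hydrogen and the nitrogen chain N9-N5, with a formal positive charge on N9 and a formal negative charge on N5. In both reactions the C6-C4 bond forms, while the C6-C2 and C4-N9 bonds break. As drawn, C2-C4 rises to a double bond and N9-N5 becomes the triple bond of dinitrogen. C6 is also bonded to a second methylene carbon, which carries no label and has no bond that changes. That carbon bears the one group that differs. In the cyclobutyl member it is a saturated four-membered ring, joined through a ring carbon. In the 4-pyridyl member it is a six-membered ring of five carbons and one nitrogen, joined through the carbon opposite that nitrogen. In each member the ring stands one carbon away from C6, and none of its atoms is a reacting atom. Each reaction gives dinitrogen, from N9 and N5, and a ketene in which C2 holds the oxygen and C4 holds C6, with the chain and its ring intact.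

One set of geometries, from B3LYP-D3(BJ)/def2-SVP, serves both levels; the two barriers have the same kind of zero: the reactant at its lowest located minimum; electronic energy and the gas phase apply to every barrier here; no lower barrier is named where the two lie within 1.0 kcal/mol.

The cyclobutyl member's barrier stands at 43.6 kcal/mol and the 4-pyridyl member's at 44.2 kcal/mol at B3LYP-D3(BJ)/def2-SVP: the two lie 0.6 kcal/mol apart, too close to call.

At B3LYP-D3(BJ)/def2-TZVP the barrier is 37.7 kcal/mol for the cyclobutyl member and 38.9 kcal/mol for the 4-pyridyl member; the cyclobutyl member's is the lower by 1.2 kcal/mol.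

The barriers move by -5.9 kcal/mol for the cyclobutyl member and by -5.3 kcal/mol for the 4-pyridyl member between B3LYP-D3(BJ)/def2-SVP and B3LYP-D3(BJ)/def2-TZVP; taken as the 4-pyridyl member's barrier less the cyclobutyl member's, the gap is +0.6 kcal/mol at B3LYP-D3(BJ)/def2-SVP and +1.2 kcal/mol at B3LYP-D3(BJ)/def2-TZVP, a move of 0.6 kcal/mol.

Across 135 counted pairs of 108 reactions in this class, a single barrier moves by a median of 5.9 kcal/mol, the gap of a pair by a median of 0.6 kcal/mol, signs left aside; eight of ten gaps stay within 1.1 kcal/mol; of the 64 pairs whose gap is called at B3LYP-D3(BJ)/def2-SVP, the order at B3LYP-D3(BJ)/def2-TZVP is the same in 52, the reverse in none and too close to call in 12; this pair is one of those counted.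

Should a further pair of this class come up, the gap at B3LYP-D3(BJ)/def2-TZVP is estimated as the gap at B3LYP-D3(BJ)/def2-SVP, plus or minus 1.1 kcal/mol in eight cases of ten; the barriers themselves move at least twice as far: 5.9 kcal/mol in the median against 0.6 kcal/mol; what is counted is what the change of level does to a pair's gap, not the error of either level.

This pair's own move of the gap, 0.6 kcal/mol, lies within the 1.1 kcal/mol that covers eight cases of ten; at B3LYP-D3(BJ)/def2-SVP the two are too close to call; at B3LYP-D3(BJ)/def2-TZVP the cyclobutyl member has the lower barrier.

How often such an estimate holds was counted on some computed cases of the class; for further cases it may hold less often.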